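A: Start with the bonds. In `C[C@@H:3]1[N:4](O)[C:2](=O)[C@H:6]1N` two ring bonds go: C6-C2 breaks and C3-N4 breaks. What remains between the ring atoms changes its character: C6-C3 rises to a double bond, and N4-C2 rises to a double bond.

B: So the four-membered lactam comes apart into two fragments. Which atoms end up where?

A: C3 and C6 stay joined and leave as `C/[CH:3]=[CH:6]/N`, with the methyl group on C3 and the amino group on C6. C2 keeps its oxygen, N4 keeps its hydroxyl group, and the pair leaves as `O=[C:2]=[N:4]O`.

B: And the saddle point itself?

A: There the reacting atoms C2, N4, C3 and C6 form a ring of four atoms. The saddle point and the minima on both sides of it were optimised at B3LYP-D3(BJ)/def2-SVP; the other levels are single points on those geometries.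

B: Then my questions are these. How high is the climb at the geometry's own level? What do the other two levels give for the same climb? Which way does each one move the number, and by how much?

A: One convention before any energy: what follows is electronic energy at B3LYP-D3(BJ)/def2-SVP in the gas phase wherever nothing else is named, with each barrier counted from the minimum at the reactant end of the path.

B: Good. Now the barriers, the geometry's own level at the head of the row.

A: With the saddle point and the minima on both sides kept as optimised at B3LYP-D3(BJ)/def2-SVP, the barrier in electronic energy above the minimum at the reactant end of the path in the gas phase comes to 42.3 kcal/mol at B3LYP-D3(BJ)/def2-SVP, 44.4 kcal/mol at M06-2X/def2-TZVP and 45.0 kcal/mol at ωB97M-V/def2-TZVP.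

B: Cleaving two sigma bonds for two pi bonds also raises the matter of the balance between the two ends of the path. What does the calculation give there?

A: For the geometry's own level the calculation gives a reaction energy of 18.2 kcal/mol in electronic energy between the minima at the two ends of the path at B3LYP-D3(BJ)/def2-SVP in the gas phase. Next in the row, it gives a reaction energy of 19.0 kcal/mol in electronic energy between the minima at the two ends of the path at M06-2X/def2-TZVP//B3LYP-D3(BJ)/def2-SVP in the gas phase. For the third level it gives a reaction energy of 20.9 kcal/mol in electronic energy between the minima at the two ends of the path at ωB97M-V/def2-TZVP//B3LYP-D3(BJ)/def2-SVP in the gas phase.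

B: Back to the barrier, then, and to the shifts, in the same order of levels.

A: By the calculation, set against B3LYP-D3(BJ)/def2-SVP, M06-2X/def2-TZVP//B3LYP-D3(BJ)/def2-SVP raises the barrier, counted from the minimum at the reactant end of the path, by 2.1 kcal/mol, both in electronic energy in the gas phase.

B: And the remaining level?

A: By the calculation, set against B3LYP-D3(BJ)/def2-SVP, ωB97M-V/def2-TZVP//B3LYP-D3(BJ)/def2-SVP raises the barrier, counted from the minimum at the reactant end of the path, by 2.7 kcal/mol, both in electronic energy in the gas phase.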